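Bonds to make and break in `C[BH-:7](C)[N+:4](c1cccc(Cl)c1)=[CH2:6]>>C[B:7](C)[N:4](c1cccc(Cl)c1)[CH3:6]`: H7-C6 forms and B7-H7 breaks, with H7 moving from boron to the methylene carbon C6, and C6-N4 drops to a single bond in the same step. Note to self: the reactant is one neutral molecule carrying two formal charges, and there is no separate partner to keep count of. B7 carries two methyl groups and H7, plus a bond to N4, and the drawing gives it the negative charge. N4 has the positive charge and three substituents: B7, C6 through the double bond, and a chlorophenyl ring. The chlorine on that ring stands meta to the ring carbon bonded to N4. C6 is a methylene end, with two hydrogens and N4 as its neighbours. B7 and C6 are both bonded to N4, so H7 moves between two neighbours of the same atom. In the product, C6 bears three hydrogens and is a methyl group on N4, while B7 has three bonds and no hydrogen, and neither B7 nor N4 carries a formal charge.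

37 reactions that we have computed ourselves make up a card (the numbers of one class's reactions, counted together) of this reaction's class: each is, as drawn, a hydride shift from boron to carbon in the Lewis adduct of a borane and an imine; all of them start from the adduct of borane or dimethylborane and an imine of formaldehyde, and have their barrier counted from that adduct, not from the free reactants. Measured from the minimum at the reactant end of the path, every barrier here is an electronic energy at ωB97M-V/def2-TZVP//B3LYP-D3(BJ)/def2-SVP in the gas phase. Eight of ten barriers of the card lie between 22.3 kcal/mol and 27.5 kcal/mol; the median is 25.5 kcal/mol. Tried on its own members, each left out in turn, the median of the others misses the calculated barrier by 1.9 kcal/mol on the mean; 68% of these estimates lie within two kcal/mol. This reaction's own estimate, made without it, is 25.6 kcal/mol. Computed for this reaction itself, the barrier is 24.1 kcal/mol. Of the card's barriers eight in ten fill a range, and this one lies inside it. At 1.5 kcal/mol too high, the estimate's miss is smaller than the card's mean error of 1.9 kcal/mol. At the saddle point, eight of ten of the card's reactions show H7-C6 at 1.89 Å to 2.07 Å; estimate 1.96 Å, calculation 1.95 Å; eight of ten of the card's reactions show B7-H7 at 1.25 Å to 1.27 Å; estimate 1.26 Å, calculation 1.26 Å.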